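The first reaction is `[H]/N=[CH:11]/[C@@H:2](N)[N:10](O)[NH2:4]>>N/[CH:2]=[N:10]\O.[H]/N=[CH:11]/[NH2:4]`, and the second reaction is `C[CH2:7][CH:12](N)[CH:6]=O>>C/[CH:7]=[CH:12]\N.O=[CH2:6]`. Each drawing carries labels on its reacting atoms, and the account below goes by those labels.

The starting material of the first reaction is `[H]/N=[CH:11]/[C@@H:2](N)[N:10](O)[NH2:4]`. Its centre is C2, which bears a hydrogen, an amino group, the imine carbon C11 and the nitrogen N10. These are four different groups, and the drawing fixes the configuration at C2. N10 carries a hydroxyl group and also the amino nitrogen N4, which makes N10-N4 a single bond between two nitrogens. C11 carries one hydrogen and a double bond to an unlabelled imine nitrogen. Of the four bonds that change, one forms, two break and one gains in order. Across the arrow, N4 leaves N10 and ends on C11: N4-C11 forms and N10-N4 breaks. C2-C11 also breaks, which detaches the imine carbon from C2, and C2-N10 rises to a double bond. At the transition state, N4, C11, C2 and N10 form a ring of four atoms. The products are `N/[CH:2]=[N:10]\O`, in which C2 keeps its amino group and its hydrogen and N10 keeps its hydroxyl group, and `[H]/N=[CH:11]/[NH2:4]`, in which C11 now bears two nitrogens, the imine nitrogen and N4. The stereocentre at C2 is gone at the end, where C2 is a member of a double bond to N10. The hydrogens at the start sit on the imine nitrogen, on C11, on C2, on the amino group, on the hydroxyl oxygen and on N4, and each ends on the atom that carried it. The level is ωB97M-V/def2-TZVP on geometries from B3LYP-D3(BJ)/def2-SVP in the gas phase throughout; each barrier is counted from the minimum at the reactant end of the path. A frequency calculation at B3LYP-D3(BJ)/def2-SVP gives the zero-point and thermal terms; the temperature is 298.15 K. The barrier of the first reaction, kind by kind, in kcal/mol: 70.5 (electronic energy), 68.7 (with zero-point energy), 68.1 (enthalpy), 69.2 (free energy, harmonic, 1 atm), 69.3 (free energy, low modes after Grimme, 1 M).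

In the second reaction, what goes in is `C[CH2:7][CH:12](N)[CH:6]=O`. Its centre is C12, which bears a hydrogen, an amino group, the aldehyde carbon C6 and C7, the methylene carbon of an ethyl group. C12 also carries four different groups, and here the drawing gives no configuration. H7 is one of the hydrogens on C7. The changes in this drawing reach a hydrogen: H7 moves from C7 to C6, where C6-H7 forms and C7-H7 breaks. C12-C6 also breaks, which detaches the aldehyde carbon from C12, and C12-C7 rises to a double bond. At the transition state, C6, H7, C7 and C12 form a ring of four atoms. The products are `C/[CH:7]=[CH:12]\N`, where the amino group on C12 now stands on a carbon-carbon double bond and C7 keeps its methyl group, and `[CH2:6]=O`, formaldehyde, in which C6 holds the former H7 in the place of C12. The other hydrogens sit on the methyl group, on C7, on C12, on the amino nitrogen and on C6, and they stay on those atoms. The second reaction's barrier in kcal/mol: electronic energy 71.2; with zero-point energy 68.2; enthalpy 67.8; free energy (harmonic, 1 atm) 69.0; free energy (low modes after Grimme, 1 M) 68.9. Moving the standard state from 1 atm to 1 M leaves both free-energy barriers as they are: in each reaction one species goes in and one saddle point comes out. The low modes' treatment after Grimme moves the first reaction's barrier by +0.1 and the second's by -0.1 kcal/mol in the last step, apart from the standard state.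

The two drawings share an outline. Each has at its centre a carbon with an amino group and a hydrogen, and in each that carbon gives up one carbon neighbour and ends in a double bond. The departing carbon is unsaturated in both: an imine carbon in one drawing, an aldehyde carbon in the other. It picks up a new partner from the atom on the other side of the central carbon, and that atom becomes the far end of the new double bond. The drawings part at what travels: a nitrogen with its hydrogens in one case, a single hydrogen in the other. They part also at the new double bond, which joins carbon to nitrogen in the first reaction and carbon to carbon in the second, and at the atoms around it, with nitrogen and oxygen throughout the first starting material and an ethyl group in the second. Across the two drawings, in the second reaction a hydrogen is among the atoms whose bonds form or break, in the first reaction none is; both start from one molecule and end as more than one; the two are paired because their electronic barriers lie within 5.0 kcal/mol, their heavy atoms within three, they share no molecule and are not of one class. In electronic energy and in free energy (low modes after Grimme, 1 M) alike the two barriers lie within 1.0 kcal/mol of each other. Zero-point energy changes the first reaction's barrier less the second's by +1.2, the step to enthalpy by -0.2, the step to free energy by -0.1 and the last step by +0.2 kcal/mol: +1.1 kcal/mol in all, from -0.7 kcal/mol in electronic energy to +0.4 kcal/mol in free energy (low modes after Grimme, 1 M); a plus raises the first reaction's barrier against the second's. The largest of the four parts is that of zero-point energy; that step leads in 81 of every 100 pairs of this kind (a hydrogen at the changing bonds in one reaction alone; both from one molecule to more than one) chosen as this one is, computed alike, in which one step leads at all. With zero-point energy the second reaction's barrier changes by -3.0 and the first reaction's by -1.8 kcal/mol: the lower step is the second reaction's. In the drawing of the second reaction, C7-H7 sits on the methylene carbon of the ethyl group, next to C12. The drawings show eight bonds to hydrogen at the start of the first reaction and nine at the start of the second. Above 2,500 cm-1 the first reaction has eight modes in the reactant and eight at the saddle point, the second nine and eight; in both the first count equals the number of bonds to hydrogen atoms; in the second reaction one bond to hydrogen breaks, C7-H7, and one such mode is missing at the saddle point; in the first reaction none breaks and none is missing. The first reaction's zero-point step has -0.5 from the modes above 2,500 cm-1 and -1.3 kcal/mol from all other modes together, the second's -4.3 and +1.3 kcal/mol: the part of the modes above 2,500 cm-1 is the lower in the second reaction. In this pair, as in 82 of 100 of its kind, the lower zero-point step is that of the reaction with a hydrogen among the atoms whose bonds form or break; here every pair of the kind is counted, whichever step leads, and only the two zero-point steps are compared. The modes above 2,500 cm-1 are the stretches of the bonds to hydrogen; in the second reaction the hydrogen whose bond breaks has no such stretch at the saddle point, and that stretch's zero-point energy comes off the barrier; of the gap of 3.8 kcal/mol that the modes above 2,500 cm-1 put between the two zero-point steps, all other modes together close 2.6 kcal/mol again.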